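One nitrogen of the carbodiimide `CN=[C:1]=[N:8]c1ccccc1Cl` bears a methyl group; the other, N8, bears a phenyl ring with a chlorine on the ring carbon next to the one joined to N8, and C1 stands between the two nitrogens with a double bond to each. The second reactant is acetic acid, `C[C:3](=[O:6])[OH:2]`, whose C3 carries a methyl group, the doubly bonded O6 and the hydroxyl oxygen O2 with its hydrogen H2. The product is the single molecule `C/N=[C:1](/[NH:8]c1ccccc1Cl)[O:6][C:3](C)=[O:2]`, and neither side carries a formal charge. As drawn, from left to right, this step is an addition of a carboxylic acid to a carbodiimide over a ring of six, giving the O-acylisourea.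

On the product side, N8-H2 and C1-O6 are new bonds, and O2-H2 is gone. H2 leaves O2 and passes to N8, which in the product carries the former H2, the chlorophenyl ring and C1. N8-C1 drops to a single bond. C1 in the product is bonded to three atoms: O6, N8 and, by a double bond, the nitrogen that bears the methyl group. At the acid's carbon, O6-C3 drops to a single bond and C3-O2 rises to a double bond. O6, the carbonyl oxygen of the acid, is now the oxygen that links C1 and C3, with two single bonds. O2, the hydroxyl oxygen of the acid, has lost its hydrogen and is now the carbonyl oxygen of the acetyl group on O6.

The energies are electronic, in the gas phase; both levels are run on one set of geometries, from B3LYP-D3(BJ)/def2-SVP; each reaction energy is taken between the separate, relaxed molecules of the two sides. At B3LYP-D3(BJ)/def2-SVP this step's reaction energy is -19.4 kcal/mol; at ωB97M-V/def2-TZVP it is -16.8 kcal/mol, a shift of +2.6 kcal/mol. In this class, with 49 steps counted, the shift has a median of +2.3 kcal/mol, eight of ten from +2.0 kcal/mol to +3.1 kcal/mol; this step is among those counted and lies inside that span. For a further step in this class, add 2.3 kcal/mol to its reaction energy at B3LYP-D3(BJ)/def2-SVP to estimate the one at ωB97M-V/def2-TZVP, with a margin of 0.8 kcal/mol, that span's farthest reach from its median; that margin is on the change of level alone. Applied to this step, the rule turns -19.4 kcal/mol into -17.1 kcal/mol (plus 2.3 kcal/mol); the calculation at ωB97M-V/def2-TZVP has -16.8 kcal/mol; the difference, 0.3 kcal/mol, is inside the margin.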